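The ring of atoms in which the bonds change holds five atoms, three from one molecule and two from the other: `[CH2:5]=[N+:8]=[N-:9].CN(Cc1ccccc1)[C:2]#[N:4]>>CN(Cc1ccccc1)[C:2]1=[N:4][N:9]=[N:8][CH2:5]1`.

The step drawn here, read from left to right, is a 1,3-dipolar cycloaddition of a diazo compound to a cyano group.

On the left stands `[CH2:5]=[N+:8]=[N-:9]`, the diazo compound, a chain of three atoms. Its carbon end, C5, is a methylene carbon with two hydrogens. N8 in the middle carries the formal positive charge, and N9 at the outer end carries the formal negative charge. The partner on the left is `CN(Cc1ccccc1)[C:2]#[N:4]`, with the cyano group, in which C2 is triple-bonded to N4. On C2 sits an amino nitrogen bearing a methyl group and a benzyl group.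

On the right stands `CN(Cc1ccccc1)[C:2]1=[N:4][N:9]=[N:8][CH2:5]1`, one neutral molecule with a ring of three nitrogens and two carbons. In that ring N8, N9 and N4 stand in an unbroken row, with C5 at one end of the row and C2 at the other. Two bonds are new on this side: C5-C2 forms between the two carbons, and N9-N4 forms between the two nitrogen ends. No bond of the left side is gone altogether: C5-N8 drops to a single bond, and C2-N4 drops to a double bond. The formal charges on N8 and N9 are gone as well.

Everything here is at B3LYP-D3(BJ)/def2-SVP in the gas phase, the geometries and harmonic frequencies too; the class is one in which two molecules become one; a reaction energy here is the product side's energy less the reactant side's, taken between the separate, relaxed molecules of the two sides. This step has an electronic reaction energy of -25.3 kcal/mol; with zero-point energy it stands at -20.3 kcal/mol: a correction of +5.0 kcal/mol. Zero-point energy is what vibrations hold even at absolute zero; where two molecules join, part of their translation and rotation turns into new vibrations, which add to the product side's zero-point energy. Over 22,029 computed steps of every class in which two molecules become one (up to 28 non-hydrogen atoms), around a median of +4.5 kcal/mol, four in five of the corrections lie from +3.4 kcal/mol to +5.6 kcal/mol; for a similar step of a class not counted here: add 4.5 kcal/mol to its electronic reaction energy; margin 1.1 kcal/mol. That count is mostly of cycloadditions, though, and a whole class of any kind can lie outside its margin. For the 63 steps counted in this class alone the correction has a median of +4.0 kcal/mol and spans +3.2 kcal/mol to +4.6 kcal/mol in four cases of five; this step's own correction lies over that range. The finer rule puts the reaction energy with zero-point energy of a further step of the class at its electronic reaction energy plus 4.0 kcal/mol, margin 0.8 kcal/mol (how far that range reaches from its median); the margins told here describe the correction's spread, not the reaction energy's accuracy. For this step the count of molecules alone leads to -20.8 kcal/mol, the calculation to -20.3 kcal/mol: a gap of 0.5 kcal/mol, inside the count's margin of 1.1 kcal/mol. The class's rule yields -25.3 kcal/mol plus 4.0 kcal/mol, that is -21.3 kcal/mol, and leaves 1.0 kcal/mol to the computed -20.3 kcal/mol: outside the class's margin of 0.8 kcal/mol; on this step the rule by the count of molecules is the closer of the two.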